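The forecaster could see the structures and the bonds that change, and it could see no number of the calculation. You can start from the same drawing: `C[S@@+:7]([CH2-:3])[CH2:5]/[CH:6]=[CH:4]/C1CC1>>C[S:7][CH2:3][C@@H:4](C1CC1)[CH:6]=[CH2:5]`. As drawn, from left to right, this step is a [2,3]-sigmatropic rearrangement of an allylic sulfonium or ammonium ylide. Read the left side with me. S7 carries a positive formal charge and three carbons: a methyl group, the negatively charged C3, and C5. C5 is joined to C6, C6 is double-bonded to C4, and C4 bears the cyclopropyl ring. What has to change? C4-C3 forms and C5-S7 breaks. C6-C5 rises to a double bond and C4-C6 drops to a single bond. The right side carries no formal charges.

What would you make of that with only a drawing in hand? The forecaster reasoned that the step should release a great deal of energy, since a charge-separated ylide would collapse into a neutral sulfide. It reasoned that the bare ylide should be especially unstable, so the barrier should be low. The forecaster judged that the cyclopropyl group on C4 should not raise the barrier much. And the geometry? The forecaster expected the forming bond C4-C3 to be long, since that bond should be far from formed. It expected C5-S7 to stretch only modestly. The forecaster concluded that so much released energy should make the transition state early.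

Now open the calculation, and begin with the climb. Barriers are counted from the minimum at the reactant end of the path; unless something else is named they are given in electronic energy, in the gas phase, at ωB97M-V/def2-TZVP//B3LYP-D3(BJ)/def2-SVP. How high is it? The computed answer is a 5.7 kcal/mol barrier in electronic energy above the minimum at the reactant end of the path at ωB97M-V/def2-TZVP//B3LYP-D3(BJ)/def2-SVP in the gas phase. The blind forecast of 10.0 kcal/mol for the barrier in electronic energy above the minimum at the reactant end of the path at ωB97M-V/def2-TZVP//B3LYP-D3(BJ)/def2-SVP in the gas phase came out 4.3 kcal/mol too high. For the whole step, the calculation has a reaction energy in electronic energy between the minima at the two ends of the path at ωB97M-V/def2-TZVP//B3LYP-D3(BJ)/def2-SVP in the gas phase that comes to -50.8 kcal/mol.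

Turn next to the saddle point itself, which has a single imaginary frequency of 169i cm-1. Take the breaking bond: you begin with C5-S7 measuring 2.03 Å at the reactant end of the path and reach C5-S7 measuring 2.28 Å at the transition state. The forecast of 2.25 Å for C5-S7 came out 0.03 Å too short, which counts as a hit. Now the forming bond. It finishes as C4-C3 measuring 1.54 Å at the product end of the path, and the optimised structure has C4-C3 measuring 2.85 Å at the transition state. The forecast of 2.30 Å for C4-C3 came out 0.55 Å too short. Which bond carries the motion across the saddle point? Of the stretching of the two forming and breaking bonds in the imaginary mode, C4-C3 makes up 55%, and of the stretching of the two forming and breaking bonds in the imaginary mode, C5-S7 makes up 45%.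

Lengths are one measure, and you have two more to read. By bond order is meant the Wiberg bond order in the IAO basis, by charge the IAO charge, at B3LYP-D3(BJ)/def2-SVP. Where does the charge sit? C3 carries a charge of -0.76 e on C3 at the reactant end of the path, then a charge of -0.66 e on C3 at the transition state. S7 carries a charge of 0.68 e on S7 at the reactant end of the path, then a charge of 0.57 e on S7 at the transition state. How far have the bonds come? The saddle point shows a bond order of 0.19 for C4-C3 and a bond order of 0.41 for C5-S7. Along the carbon chain you find a bond order of 1.29 for C6-C5 and a bond order of 1.64 for C4-C6. As a share of the full change, C4-C3 stands at 12% of its change in bond order, and C5-S7 stands at 32% of its change in bond order. The two forming and breaking bonds have made 22% of their change in bond order on average. At the transition state, C4-C3 is less advanced than C5-S7. The blind forecast that the transition state would be early holds: this is an early transition state.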